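The forecaster could see the drawn structures, the bonds that change, the level and the medium, but it could see no number of the calculation. The reaction as drawn is `CC(C)(C)[CH:4]=[C:6]=O.CC(F)=[C:2]=[O:1]>>C/C(F)=[C:2]1/[C@H:4](C(C)(C)C)[C:6](=O)[O:1]1`. As drawn, from left to right, this step is a [2+2] cycloaddition of two ketenes to a 4-alkylidene beta-lactone (the diketene type). Partner A is `CC(C)(C)[CH:4]=[C:6]=O`, which bears C4 and C6, and partner B is `CC(F)=[C:2]=[O:1]`, which bears O1 and C2.

In partner A, C4 carries the tert-butyl group and a hydrogen and is doubly bonded to C6, which is doubly bonded to its oxygen. In partner B, O1 is doubly bonded to C2, and C2 is doubly bonded to a carbon bearing a fluorine and a methyl group. Two bonds form, C4-C2 and C6-O1. C4-C6 drops to a single bond, and C2-O1 drops to a single bond. The product is drawn with a four-membered ring and an exocyclic double bond that carries the fluorine and the methyl group. C6 ends as the ring carbonyl carbon, and O1 ends as the ring oxygen.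

The forecaster reasoned that the step would be concerted but strongly asynchronous. It thought that C4 would attack C2 as the first and dominant event. The forecaster argued that C4 would be the electron-rich end and that C2 would be the strong electrophile. It expected the fluorine on the carbon next to C2 to withdraw electron density and make C2 an even better acceptor. C4-C2 should then stand advanced at the transition state. C6-O1 should stay long at that point, because O1 should become nucleophilic only as negative charge built on it during the first bond formation. The tert-butyl group on C4 should hinder the approach, and the twisting that brings the two cumulenes together should cost energy. The fluoro activation of C2 should keep that cost in check. The forecaster judged the barrier above the complex from these opposing effects. The forecaster concluded that one advanced bond and one bond hardly begun would put the transition state at a central position on the path.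

The optimised transition state has C4-C2 at 1.70 Å at the transition state. The forecast of 1.95 Å for C4-C2 came out 0.25 Å too long. Next in the computed geometry comes C6-O1 at 2.56 Å. The forecast of 2.45 Å for C6-O1 came out 0.11 Å too short, which counts as a hit. The product end of the path has C4-C2 at 1.51 Å at the product end of the path and C6-O1 at 1.39 Å.

How far have the bonds come at the saddle point? By bond order is meant the Wiberg bond order in the IAO basis, by charge the IAO charge, at B3LYP-D3(BJ)/def2-SVP. The two forming bonds show a C4-C2 bond order of 0.67 at the transition state and a C6-O1 bond order of 0.11. The bonds that start as drawn double bonds stand at a C4-C6 bond order of 1.23 and a C2-O1 bond order of 1.47. C4-C2 has made 68% of its change in bond order, and C6-O1 has made 10% of its change in bond order. The computed structure has a synchronicity of 0.27 at the transition state. On average the two forming bonds stand at 39% of their change in bond order at the transition state. The blind forecast that the transition state would be central does not hold: this is an early transition state.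

The frontier orbitals of the two molecules come next. The gap from the HOMO of partner B to the LUMO of partner A at B3LYP-D3(BJ)/def2-SVP, 5.2 eV, is larger than the gap from the HOMO of partner A to the LUMO of partner B at B3LYP-D3(BJ)/def2-SVP, 4.3 eV. Partner A has given up 0.47 e of charge at the transition state, and partner B has taken up 0.47 e of charge at the transition state.

Now the energies. What follows is electronic energy with zero-point energy at ωB97X-D/def2-TZVP on geometries from B3LYP-D3(BJ)/def2-SVP in the gas phase wherever nothing else is named, with each barrier counted from the complex of the two partners. The step as a whole comes with a reaction energy of -36.9 kcal/mol in electronic energy with zero-point energy between the minima at the two ends of the path at ωB97X-D/def2-TZVP//B3LYP-D3(BJ)/def2-SVP in the gas phase. The transition state can be taken apart into the two distorted partners: the 12.2 kcal/mol of electronic energy to distort partner A, the 28.1 kcal/mol of electronic energy to distort partner B and the electronic interaction energy of -34.5 kcal/mol between them add up to the barrier of 5.8 kcal/mol in electronic energy above the separated molecules at B3LYP-D3(BJ)/def2-SVP in the gas phase. For the climb from the complex, the calculation gives a barrier of 15.5 kcal/mol in electronic energy with zero-point energy above the complex of the two partners at ωB97X-D/def2-TZVP//B3LYP-D3(BJ)/def2-SVP in the gas phase. The blind forecast of 25.0 kcal/mol for the barrier in electronic energy with zero-point energy above the complex of the two partners at ωB97X-D/def2-TZVP//B3LYP-D3(BJ)/def2-SVP in the gas phase came out 9.5 kcal/mol too high.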